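`C[C:6](=[O:2])[NH:9][CH:8](C)[C:1](C)=O`

Five atoms make up the ring in which the bonds change at the saddle point: C1, O2, C6, N9 and C8. Before any number is trusted, it has to be clear what these atoms do. The reactant is `C[C:6](=[O:2])[NH:9][CH:8](C)[C:1](C)=O`. In it C8 carries a methyl group, the amide nitrogen N9 and the ketone carbon C1, while C6 is the amide carbonyl carbon and O2 its oxygen. The product is `C[C:6](/[O+:2]=[C:1](/C)[O-])=[NH+:9]/[CH-:8]C`. Reading one drawing against the other, C1-O2 forms and C8-C1 breaks, so the acetyl carbon leaves C8 and ends up on the amide oxygen. The product as drawn bears formal charges: plus on O2 and N9, minus on C8 and on the oxygen attached to C1.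

What has to be fixed before an energy can be quoted? The convention, and here the level is B3LYP-D3(BJ)/def2-SVP in the gas phase and the energies are given in electronic energy, unless something else is named; a barrier is counted from the minimum at the reactant end of the path. The saddle point and the minima on both sides were optimised at that level, and every other level enters as a single point on those structures.

That leaves open questions. How does the barrier respond when the dispersion term is taken out of the name of the level? What happens on going to each of the two other levels? And how high is the barrier in each case?

The shifts come before the barriers. Taking the nearest name to begin with, set against B3LYP-D3(BJ)/def2-SVP, B3LYP/def2-SVP//B3LYP-D3(BJ)/def2-SVP moves the barrier, counted from the minimum at the reactant end of the path, by 0.4 kcal/mol, which counts as about the same, both in electronic energy in the gas phase. The next level changes both parts of the name, and set against B3LYP-D3(BJ)/def2-SVP, M06-2X/def2-TZVP//B3LYP-D3(BJ)/def2-SVP raises the barrier, counted from the minimum at the reactant end of the path, by 4.3 kcal/mol, both in electronic energy in the gas phase. For the remaining level the same comparison is made, and set against B3LYP-D3(BJ)/def2-SVP, ωB97M-V/def2-TZVP//B3LYP-D3(BJ)/def2-SVP raises the barrier, counted from the minimum at the reactant end of the path, by 6.6 kcal/mol, both in electronic energy in the gas phase.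

A shift says nothing until the heights stand beside it, in the same order of levels. What does the climb from the reactant minimum to the five-membered saddle point cost? According to the calculations, keeping the structures of the saddle point and of the minima on both sides as B3LYP-D3(BJ)/def2-SVP gave them, the barrier in electronic energy above the minimum at the reactant end of the path in the gas phase is 61.6 kcal/mol at B3LYP-D3(BJ)/def2-SVP, 61.2 kcal/mol at B3LYP/def2-SVP, 65.9 kcal/mol at M06-2X/def2-TZVP and 68.1 kcal/mol at ωB97M-V/def2-TZVP.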